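`C=C[N:3]=[N+:2]=[N-:8].CC(C)O[CH:6]=[C:9](C)C`

Let us start with the ring on the board, five atoms in all: N3, N2, N8, C6 and C9. We write the step out in full, with the labels on the reacting atoms: `C=C[N:3]=[N+:2]=[N-:8].CC(C)O[CH:6]=[C:9](C)C>>C=C[N:3]1[N:2]=[N:8][C@@H:6](OC(C)C)[C:9]1(C)C`. The step drawn here, read from left to right, is a 1,3-dipolar cycloaddition of an azide to an alkene.

Let us read the left side slowly. In the azide, N3 carries the vinyl group and is bonded to N2, and N2 is bonded to the terminal N8; N2 bears the formal plus charge and N8 the formal minus charge. In the other molecule, C6 carries the isopropoxy oxygen and one hydrogen, C9 carries two methyl groups, and a double bond joins C6 to C9.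

Now the right side. N3 is bonded to C9 and N8 is bonded to C6, so the five atoms close into one ring, and the two new bonds are N3-C9 and N8-C6. The drawing also tells us that C9-C6 drops to a single bond and that N3-N2 drops to a single bond. N2-N8 is drawn double on both sides. In the ring, C6 keeps the isopropoxy oxygen and its hydrogen, C9 keeps both methyl groups, and N3 keeps the vinyl group.

The structures give us the bonds and leave the energies open. We want to walk the path from the reactant end to the product end, so we put our terms on the board. What follows is electronic energy at B3LYP-D3(BJ)/def2-SVP in the gas phase, with each barrier counted from the complex of the two partners, wherever nothing else is named. Charges are IAO charges and bond orders are Wiberg bond orders in the IAO basis. The path runs in one stage.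

Where do the two pairs of atoms stand near the start of the stretch, N3 with C9 and N8 with C6? 2% into the stretch of the path in which the bonds change, the electronic energy at B3LYP-D3(BJ)/def2-SVP in the gas phase stands at 13.9 kcal/mol above the complex of the two partners; N3-C9 is 2.53 Å long (bond order 0.05), N8-C6 is 2.58 Å long (0.06).

How high is the top of the climb? The calculation gives a barrier that comes to 22.1 kcal/mol above the complex of the two partners, in electronic energy at B3LYP-D3(BJ)/def2-SVP in the gas phase. Right beside it stands a barrier that comes to 27.4 kcal/mol above the complex of the two partners, in electronic energy at ωB97M-V/def2-TZVP//B3LYP-D3(BJ)/def2-SVP in the gas phase.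

Where on the path does that top stand? The transition state comes at 40% of the stretch of the path in which the bonds change.

And how far have the forming bonds come there? The two forming bonds have made 33% of their change in bond order at the transition state, on average: by that measure (under 40% early, over 60% late) it is early; where it lies on the way, in per cent of the stretch, is another measure.

Back to the atoms: let us watch N3-C9 and N8-C6 once more. 50% into the stretch of the path in which the bonds change, the electronic energy at B3LYP-D3(BJ)/def2-SVP in the gas phase stands at 21.2 kcal/mol above the complex of the two partners; N3-C9 is 2.12 Å long (bond order 0.38), N8-C6 is 2.02 Å long (0.48). From the point at 50% of that stretch the energy has 41.2 kcal/mol yet to fall to the minimum at the product end of the path. The calculation finds a -20.0 kcal/mol reaction energy between the minima at the two ends of the path, in electronic energy at B3LYP-D3(BJ)/def2-SVP in the gas phase.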